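Student: What happens to the bonds in `C[Si](C)(C)O[Si:9]C.CC[SiH3:8]>>CC[SiH2:8][Si@H:9](C)O[Si](C)(C)C`, and how high is the barrier?

Tutor: Begin with what sits on the reacting atoms. Partner A is `C[Si:9]O[Si](C)(C)C`, which bears Si9, and partner B is `CC[SiH3:8]`, which bears H8 and Si8. Si9 carries a methyl group and an oxygen, and that oxygen leads on to a silicon with three methyl groups. Si8 carries an ethyl group, H8 and two further hydrogens. The step drawn here, read from left to right, is an insertion of a silylene into the Si-H bond of a hydrosilane. The silylene in this step bears a group bonded through oxygen on its silicon.

Now compare the two sides of the drawing. Si9-Si8 forms, Si9-H8 forms and Si8-H8 breaks. H8 thus ends on Si9, and Si9 and Si8 end up joined to each other.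

A note on terms will help with what comes next. Bond orders are Wiberg bond orders in the IAO basis and charges are IAO charges, at B3LYP-D3(BJ)/def2-SVP.

Several things are open at this point. Do the three changes happen in one stretch of the path or in separate stretches? How long are the bonds at the saddle point? How far has each one come there, and where does the saddle point lie between the two ends?

Take the path itself to begin with: along the path the bonds change in one stage. For the bond that has to break, the starting value is an Si8-H8 distance of 1.50 Å at the reactant end of the path. The optimised saddle point has Si9-Si8 at 2.42 Å and Si9-H8 at 1.77 Å and Si8-H8 at 1.70 Å at the transition state.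

How far has each bond come at that geometry? Si9-Si8 stands at 66% of its change in bond order, Si9-H8 stands at 53% of its change in bond order and Si8-H8 stands at 52% of its change in bond order. The three forming and breaking bonds have made 57% of their change in bond order on average, and the transition state is central.

Which way do electrons flow between the partners? The frontier orbitals are the place to look: the gap from the HOMO of partner A to the LUMO of partner B at B3LYP-D3(BJ)/def2-SVP, 6.7 eV, and the gap from the HOMO of partner B to the LUMO of partner A at B3LYP-D3(BJ)/def2-SVP, 6.6 eV, are about the same.

That leaves your question about the height of the barrier, and the energy convention comes with it. The level is ωB97M-V/def2-TZVP//B3LYP-D3(BJ)/def2-SVP in the gas phase, the energies are given in free energy (low modes after Grimme, 1 atm) and a barrier is counted from the complex of the two partners, unless something else is named. For this saddle point the calculation gives a barrier of 10.6 kcal/mol in free energy (low modes after Grimme, 1 atm) above the complex of the two partners at ωB97M-V/def2-TZVP//B3LYP-D3(BJ)/def2-SVP in the gas phase. The step ends with a -35.3 kcal/mol reaction energy in free energy (low modes after Grimme, 1 atm) between the minima at the two ends of the path at ωB97M-V/def2-TZVP//B3LYP-D3(BJ)/def2-SVP in the gas phase.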